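In `O=[S@@:2]1[O:5][CH2:4][CH:3]=[CH:1][C@@H:9]1c1ccc(C(F)(F)F)cc1>>O=[S:2]=[O:5].FC(F)(F)c1ccc(/[CH:9]=[CH:1]\[CH:3]=[CH2:4])cc1` the bonds that have to break are C9-S2 and C4-O5, and no new bond forms between atoms that were apart. The step drawn here, read from left to right, is a retro-hetero-Diels-Alder loss of sulfur dioxide from a sultine to a diene.

The reactant, `O=[S@@:2]1[O:5][CH2:4][CH:3]=[CH:1][C@@H:9]1c1ccc(C(F)(F)F)cc1`, is a six-membered ring: S2, O5, C4, C3, C1 and C9, read in turn round the ring. S2 is the sulfur of the sultine. It is bonded to C9 and O5 within the ring, and it bears one oxygen outside the ring through a double bond. That outer oxygen carries no label, and its bond to sulfur stays a double bond. O5 links S2 to C4, a methylene carbon. C3 and C1 each carry one hydrogen and share the carbon-carbon double bond of the ring. C9 carries one hydrogen and an aryl ring, a phenyl with a trifluoromethyl group para to the point of attachment, and it is bonded to S2 on one side and C1 on the other. S2 and C9 are both drawn as stereocentres.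

Breaking C9-S2 and C4-O5 opens the ring in two places and splits it into two molecules. O5-S2 rises to a double bond, which gives sulfur dioxide, `O=S=O`. C9-C1 rises to a double bond, C3-C4 rises to a double bond, and C1-C3 drops to a single bond, which gives the open-chain diene `[CH2:4]=[CH:3]/[CH:1]=[CH:9]\c1ccc(C(F)(F)F)cc1`. In it the aryl ring stays on C9, C4 is a methylene end, and the aryl ring and C3 are drawn cis across C9-C1.

Both barriers are electronic energies in the gas phase, counted from the reactant at its lowest located minimum, on geometries from B3LYP-D3(BJ)/def2-SVP. This step's barrier is 22.5 kcal/mol at B3LYP-D3(BJ)/def2-SVP and 31.7 kcal/mol at ωB97M-V/def2-TZVP: it moves by +9.2 kcal/mol. The class's own record, 82 steps computed alike: a median move of +5.3 kcal/mol, eight of ten from +3.5 kcal/mol to +8.0 kcal/mol: this step lies over the upper end of that span. Add the class's median to a barrier at B3LYP-D3(BJ)/def2-SVP: in eight of ten or more of these steps the sum lay within 2.7 kcal/mol of the barrier at ωB97M-V/def2-TZVP; on a next step of the class allow for as much. On this step itself 22.5 kcal/mol with the median added gives 27.8 kcal/mol, 3.9 kcal/mol from the 31.7 kcal/mol at ωB97M-V/def2-TZVP: outside that allowance; with nothing added the two barriers lie 9.2 kcal/mol apart; this step is itself among the 82 steps counted.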